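`O=[C:2]1[CH2:9][CH:5]=[C:6](c2ccc(F)cc2)[CH2:8][O:7]1`

A para-fluorophenyl group sits on C6 and a carbonyl oxygen on C2 in the ring of this reaction: `O=[C:2]1[CH2:9][CH:5]=[C:6](c2ccc(F)cc2)[CH2:8][O:7]1>>O=[C:2]=[O:7].Fc1ccc([C:6]([CH:5]=[CH2:9])=[CH2:8])cc1`.

The step drawn here, read from left to right, is a retro-hetero-Diels-Alder loss of carbon dioxide from a 3,6-dihydro-2-pyranone to a diene.

What is the reactant? It is a cyclic ester, and its ring has six members. Going round from the carbonyl carbon, the ring runs C2, C9, C5, C6, C8, O7, and O7 closes back onto C2. C2 and O7 therefore make up the ester group inside the ring.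

What does each of the other ring atoms carry? C9 is a methylene group between C2 and C5. C5 bears one hydrogen and is joined by the ring's one carbon-carbon double bond to C6. C6 bears the aryl group and has no hydrogen. C8 is a methylene group between C6 and O7. The fluorine stands para on the aryl ring and is bonded to none of the labelled atoms.

Which bonds break? There are two: C9-C2 and C8-O7. They lie on either side of the O7-C2 bond, so the ring opens into two separate molecules. No two atoms that are unbonded in the reactant become bonded.

Which bonds change their order? C5-C6 drops to a single bond. C9-C5 rises to a double bond, and so does C6-C8. O7-C2 rises to a double bond too.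

What is new in the products? C2 now bears two double bonds to oxygen, in carbon dioxide. The four carbons C9, C5, C6 and C8 form an open diene with methylene ends at C9 and C8.

Counted from the reactant at its lowest located minimum: electronic energies, gas phase, geometries from B3LYP-D3(BJ)/def2-SVP throughout.

-3.3 kcal/mol: by so much this step's barrier moves from B3LYP-D3(BJ)/def2-SVP, 41.0 kcal/mol, to B3LYP-D3(BJ)/def2-TZVP, 37.7 kcal/mol.

In its class, 476 steps computed alike, the same change comes to -2.9 kcal/mol in the median and to between -3.5 kcal/mol and -2.3 kcal/mol in eight of ten: this step lies inside that span.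

For a next step of this class computed alike: add the class's median to the barrier at B3LYP-D3(BJ)/def2-SVP and allow for 0.6 kcal/mol: so near the sum came to the barrier at B3LYP-D3(BJ)/def2-TZVP in eight of ten or more of these steps.

On this step itself 41.0 kcal/mol with the median added gives 38.1 kcal/mol, 0.4 kcal/mol from the 37.7 kcal/mol at B3LYP-D3(BJ)/def2-TZVP: within that allowance.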